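`[CH2:1]=[CH2:10].COc1ccc([C:7](=[O:6])[O:2][OH:5])cc1`

Both peroxy acids carry an aryl ring on C7, and C7 also holds the carbonyl oxygen O6 and the peroxide oxygen O2, with O5 and its hydrogen H5 at the end of the chain. The partner is ethylene, `[CH2:1]=[CH2:10]`, with its two carbons C1 and C10. The ring is a 4-methoxyphenyl group in one member, `COc1ccc(C(=O)OO)cc1`, and a pentafluorophenyl group in the other, `O=C(OO)c1c(F)c(F)c(F)c(F)c1F`. Nothing else differs.

What happens to these atoms? The reaction as drawn is `[CH2:1]=[CH2:10].COc1ccc([C:7](=[O:6])[O:2][OH:5])cc1>>[CH2:1]1[CH2:10][O:5]1.COc1ccc([C:7]([OH:6])=[O:2])cc1`, and the pentafluorophenyl member runs the same way, `[CH2:1]=[CH2:10].Fc1c(F)c(F)c([C:7](=[O:6])[O:2][OH:5])c(F)c1F>>[CH2:1]1[CH2:10][O:5]1.Fc1c(F)c(F)c([C:7]([OH:6])=[O:2])c(F)c1F`. O5 forms new bonds to C1 and to C10. The product `[CH2:1]1[CH2:10][O:5]1` is a three-membered ring. The O5-O2 bond breaks and the O5-H5 bond breaks, while H5-O6 forms. C1-C10 drops to a single bond, C7-O6 drops to a single bond, and O2-C7 rises to a double bond.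

Where does the change sit? The varied group stands on C7, and C7 keeps its three neighbours. O6 and O2, the two atoms beside C7, each gain or lose a bond. O5 lies beyond O2, and C1 and C10 lie beyond O5.

What should the change do to the barrier? The forecaster pictured O5 as an electrophilic oxygen taking electrons from the alkene. It reasoned that negative charge would collect on the departing acid fragment. A group that stabilised that charge should lower the barrier. The forecaster judged the pentafluorophenyl group to pull electrons away and the 4-methoxyphenyl group to push them in. The forecaster concluded that the pentafluorophenyl member would have the lower barrier by a stated gap.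

Energies are given in electronic energy at ωB97M-V/def2-TZVP//B3LYP-D3(BJ)/def2-SVP in the gas phase and a barrier is counted from the separated molecules, unless something else is named. On the direction of the change, the blind forecast that the pentafluorophenyl member would have the lower barrier holds: the barrier in electronic energy above the separated molecules at ωB97M-V/def2-TZVP//B3LYP-D3(BJ)/def2-SVP in the gas phase for the pentafluorophenyl member, 22.5 kcal/mol, is lower than that for the 4-methoxyphenyl member, 25.9 kcal/mol. In the calculation, the barrier in electronic energy above the separated molecules at ωB97M-V/def2-TZVP//B3LYP-D3(BJ)/def2-SVP in the gas phase of the pentafluorophenyl member lies 3.4 kcal/mol below that of the 4-methoxyphenyl member. The blind forecast of 3.0 kcal/mol for the gap by which the pentafluorophenyl member would lie below the other, both barriers taken in electronic energy above the separated molecules at ωB97M-V/def2-TZVP//B3LYP-D3(BJ)/def2-SVP in the gas phase, came out 0.4 kcal/mol too small, which counts as a hit.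

What differs at the two transition states? The bond orders are of Wiberg's kind, in the IAO basis and the charges are IAO charges, at B3LYP-D3(BJ)/def2-SVP. O6 stands on C7, beside the varied group. The bond to ask about is H5-O6, the one that forms at O6. H5-O6 at the transition state of the pentafluorophenyl member, 1.65 Å, is longer than that bond at the transition state of the 4-methoxyphenyl member, 1.55 Å. Beside it stands the bond that H5 leaves: H5-O6 at the transition state of the 4-methoxyphenyl member, 1.55 Å, is longer than O5-H5, 1.03 Å, and O5-H5 at the transition state of the pentafluorophenyl member, 1.01 Å, is shorter than H5-O6, 1.65 Å. O6 itself carries charge, and the charge on O6 at the transition state of the 4-methoxyphenyl member, -0.52 e, is more negative than that at the transition state of the pentafluorophenyl member, -0.48 e. The other atom beside C7 appears as O2 with a charge of -0.35 e at the transition state of the 4-methoxyphenyl member and as O2 with a charge of -0.33 e at the transition state of the pentafluorophenyl member.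

The distance from O5 to the ethylene carbons comes next. C1-O5 at the transition state of the pentafluorophenyl member, 2.09 Å, is longer than that bond at the transition state of the 4-methoxyphenyl member, 2.04 Å. Inside each member, C1-O5 at the transition state of the 4-methoxyphenyl member, 2.04 Å, and C10-O5, 2.03 Å, are about the same, and C10-O5 at the transition state of the pentafluorophenyl member, 2.03 Å, is shorter than C1-O5, 2.09 Å. The two members are about the same in the C10-O5 distance, the O5-H5 distance, the O5-O2 distance, the charge on C1, the charge on C10, the charge on O5 and the charge on H5, all at the transition state.

How far has each bond come within a member? At the transition state of the 4-methoxyphenyl member, C10-O5 and C1-O5 are about equally far along, and at the transition state of the 4-methoxyphenyl member, O5-O2 is further along than H5-O6. Turning to the pentafluorophenyl member, C10-O5 and C1-O5 are about equally far along at the transition state of the pentafluorophenyl member, and at the transition state of the pentafluorophenyl member, H5-O6 is less advanced than O5-O2. Placed on the path, the transition state is early in both members.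

Where does the step end? The reaction energy in electronic energy between the separate, relaxed molecules of the two sides at ωB97M-V/def2-TZVP//B3LYP-D3(BJ)/def2-SVP in the gas phase for the pentafluorophenyl member, -49.3 kcal/mol, is lower than that for the 4-methoxyphenyl member, -48.2 kcal/mol. A second pair of barriers stands beside the first: the barrier in electronic energy above the separated molecules at B3LYP-D3(BJ)/def2-SVP in the gas phase for the 4-methoxyphenyl member, 16.0 kcal/mol, is higher than that for the pentafluorophenyl member, 12.9 kcal/mol.

Does the H5-O6 distance at the transition state go along with the barrier here?

In this pair the lower barrier in electronic energy above the separated molecules at ωB97M-V/def2-TZVP//B3LYP-D3(BJ)/def2-SVP in the gas phase goes with the longer H5-O6 distance at the transition state.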